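`C1CC1/[CH:9]=[CH:3]/[CH:7]=[CH2:8].COC(=O)C[CH:6]=[O:2]`

A cyclopropyl ring sits on C9, one end of the diene, and the other end, C8, is a bare methylene. The aldehyde carbon C6 carries a methylene that leads to a methyl ester group, and O2 is the carbonyl oxygen. The reaction as drawn: `C1CC1/[CH:9]=[CH:3]/[CH:7]=[CH2:8].COC(=O)C[CH:6]=[O:2]>>COC(=O)C[C@H:6]1[CH2:8][CH:7]=[CH:3][C@H:9](C2CC2)[O:2]1`.

As drawn, from left to right, this step is a hetero-Diels-Alder reaction of a diene with a heterodienophile.

Two bonds form, C8-C6 and C9-O2. C7-C3 rises to a double bond. C8-C7, C3-C9 and C6-O2 each drop to a single bond. The product is a six-membered ring with one oxygen in it.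

How high should the barrier be? The forecaster reasoned that the cyclopropyl group on C9 would lower the barrier relative to an unsubstituted diene. The ester group was expected to make the aldehyde somewhat more electrophilic. The forecaster judged adding across a carbonyl harder and less exothermic than the parent carbon-carbon reaction. The forecaster thought the carbon-oxygen double bond strong and the new bond to oxygen weaker than a carbon-carbon one. The net gain from trading pi bonds for sigma bonds should then be smaller. The barrier would also carry the cost of bringing the diene out of its extended form.

Now for actual energies: energies are given in electronic energy at ωB97M-V/def2-TZVP//B3LYP-D3(BJ)/def2-SVP in the gas phase and a barrier is counted from the separated molecules, unless something else is named. This step's numbers are for its exo transition state. The calculation gives a 22.7 kcal/mol barrier in electronic energy above the separated molecules at ωB97M-V/def2-TZVP//B3LYP-D3(BJ)/def2-SVP in the gas phase. The blind forecast of 27.0 kcal/mol for the barrier in electronic energy above the separated molecules at ωB97M-V/def2-TZVP//B3LYP-D3(BJ)/def2-SVP in the gas phase came out 4.3 kcal/mol too high.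

The minimum at the reactant end of the path is the complex of the two partners, a second zero for the count. The same saddle point also has a 26.2 kcal/mol barrier in electronic energy above the complex of the two partners at ωB97M-V/def2-TZVP//B3LYP-D3(BJ)/def2-SVP in the gas phase.

How far apart do the two zeros lie? Counted from the complex of the two partners the barrier in electronic energy at B3LYP-D3(BJ)/def2-SVP in the gas phase is 6.2 kcal/mol higher than counted from the separated molecules. One caution: in a basis of this size each partner borrows the other's basis functions once the two are close, which lowers the complex and the transition state by a few kcal/mol against the separated molecules (basis-set superposition).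

Next, keep the structures and change the level. In the calculation, level after level on the same structures (the saddle point and the minima on both sides, from B3LYP-D3(BJ)/def2-SVP), the barrier in electronic energy above the separated molecules in the gas phase reads 17.1 kcal/mol at B3LYP-D3(BJ)/def2-SVP, 25.2 kcal/mol at B3LYP/6-31G(d), 15.8 kcal/mol at PBE0-D3(BJ)/def2-SVP, 18.6 kcal/mol at PBE0-D3(BJ)/def2-TZVP and 22.7 kcal/mol at ωB97M-V/def2-TZVP. Shift by shift, with B3LYP-D3(BJ)/def2-SVP as the reference, B3LYP/6-31G(d)//B3LYP-D3(BJ)/def2-SVP gives a barrier, counted from the separated molecules, that is 8.1 kcal/mol higher, in electronic energy in the gas phase. Next, with B3LYP-D3(BJ)/def2-SVP as the reference, PBE0-D3(BJ)/def2-SVP//B3LYP-D3(BJ)/def2-SVP gives a barrier, counted from the separated molecules, that is 1.3 kcal/mol lower, in electronic energy in the gas phase. Finally, with B3LYP-D3(BJ)/def2-SVP as the reference, PBE0-D3(BJ)/def2-TZVP//B3LYP-D3(BJ)/def2-SVP gives a barrier, counted from the separated molecules, that is 1.5 kcal/mol higher, in electronic energy in the gas phase.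

Where does the step lead? The path ends with a reaction energy of -25.2 kcal/mol in electronic energy between the minima at the two ends of the path at ωB97M-V/def2-TZVP//B3LYP-D3(BJ)/def2-SVP in the gas phase. The geometry's own level has a reaction energy of -21.3 kcal/mol in electronic energy between the minima at the two ends of the path at B3LYP-D3(BJ)/def2-SVP in the gas phase. The separated molecules give a reaction energy of -29.4 kcal/mol in electronic energy between the separate, relaxed molecules of the two sides at ωB97M-V/def2-TZVP//B3LYP-D3(BJ)/def2-SVP in the gas phase. The blind forecast of -25.0 kcal/mol for the reaction energy in electronic energy between the separate, relaxed molecules of the two sides at ωB97M-V/def2-TZVP//B3LYP-D3(BJ)/def2-SVP in the gas phase came out 4.4 kcal/mol too high.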